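Exam question: which bonds change in the step `CCOC(=O)/[CH:4]=[CH:3]/[CH2:1][CH2:5]/[CH:6]=[CH:9]/C>>CCOC(=O)[C@H:4]([C@H:9](C)[CH:6]=[CH2:5])[CH:3]=[CH2:1]`, and how high is its barrier?

C4 carries the ethyl ester group and is double-bonded to C3, while C9, at the other end of the chain, carries a methyl group and is double-bonded to C6. Both double bonds are drawn trans. Between them stand two methylene carbons: C1 is attached to C3, C5 is attached to C6, and C1 and C5 are joined by a single bond. Read along the chain, the reacting atoms run C4, C3, C1, C5, C6, C9: six carbons, with a double bond at each end.

Now the product as drawn. C4 still carries the ester group and one hydrogen, but its other two neighbours are C9 and C3, and C3 is now the inner carbon of a vinyl group whose methylene end is C1. C9 still carries the methyl group and one hydrogen, and its other two neighbours are C4 and C6, the inner carbon of a second vinyl group whose methylene end is C5. C1 and C5 have no bond to each other here.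

So the two ends of the chain have joined and its middle has come apart: C9-C4 forms and C5-C1 breaks. The four bonds in between change order: C1-C3 and C6-C5 each rise to a double bond, and C9-C6 and C3-C4 each drop to a single bond. One bond forms, one breaks and four change order, all in the same step. The ester group and the methyl group end up on neighbouring carbons, and both of these carbons are drawn as stereocentres.

At the saddle point of this step the reacting atoms C4, C3, C1, C5, C6 and C9 form a ring of six atoms, which the calculation has as a boat, with the ester carbonyl group s-cis to the reacting C3-C4 double bond. What remains is the height of that saddle point.

Each number in a solvent rests on single points at the gas-phase geometries, in electronic energy at B3LYP-D3(BJ)/def2-SVP, and is set against the gas phase; the barrier is counted from the minimum at the reactant end of the path; up to 0.5 kcal/mol counts as about the same. This step has a barrier of 37.8 kcal/mol in the gas phase in the calculation. The conductor-like model lowers the barrier by 0.4 kcal/mol in acetonitrile and lowers it by 0.2 kcal/mol in toluene: both count as about the same as in the gas phase. SMD raises the barrier by 0.5 kcal/mol in acetonitrile and raises it by 1.2 kcal/mol in toluene: the first counts as about the same as in the gas phase. For toluene SMD leaves the barrier 1.4 kcal/mol above the conductor-like model's, the larger of the two gaps between the models. By charge is meant the IAO charge. The labelled atoms are the six chain carbons as drawn, namely C4 bearing the ester group, C3, the methylene carbons C1 and C5, C6, and C9 bearing the methyl group; at them C9-C4 forms, C5-C1 breaks, C1-C3 and C6-C5 rise to double bonds, and C9-C6 and C3-C4 drop to single bonds. At the transition state the labelled atoms bear about as much charge, signs aside, as at the reactant end of the path. Of every 100 steps computed alike whose labelled atoms bear about as much charge, signs aside, at the transition state, acetonitrile in the conductor-like model lowers the barrier in 51, leaves it about the same in 33 and raises it in 16: this step is one of the 33 with about the same barrier; in SMD acetonitrile leaves this step's barrier about the same. B3LYP-D3(BJ)/def2-SVP puts this step's gas-phase barrier too low: on the same geometries ωB97M-V/def2-TZVP gives 46.2 kcal/mol.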